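`C1CC[CH:4]=[N+:6]([O-:1])C1.C[C:5]#[C:2]CO>>C[C:5]1=[C:2](CO)[C@H:4]2CCCC[N:6]2[O:1]1`

`C1CC[CH:4]=[N+:6]([O-:1])C1.CC[C:2]#[C:5]C>>CC[C:2]1=[C:5](C)[O:1][N:6]2CCCC[C@@H:4]21`

One class holds both reactions shown: taken from left to right as drawn, either one is a 1,3-dipolar cycloaddition of a nitrone to an alkyne.

The same nitrone stands on the left-hand side of the hydroxymethyl member and of the ethyl member: a six-membered ring of N6, C4 and four methylene carbons, with a double bond between C4 and N6 and with O1 on N6. N6 carries a positive formal charge and O1 a negative one. Beside the nitrone stands an alkyne, its triple bond between C2 and C5, and C5 bears a methyl group in both members. The right-hand side of each reaction is one molecule. Two bonds are new there, C4-C2 and O1-C5. C4-N6 drops to a single bond, C2-C5 is a double bond on the right-hand side, and the formal charges on N6 and O1 are gone. The new bonds close a ring of five atoms, O1, C5, C2, C4 and N6, fused to the six-membered ring along C4-N6. The one group that is changed stands on C2: a hydroxymethyl group in the hydroxymethyl member, an ethyl group in the ethyl member. On both sides of each reaction, that group is bonded directly to C2, an atom whose bonds change.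

Reactants and products keep the structures optimised at B3LYP-D3(BJ)/def2-SVP, where their harmonic frequencies are computed as well; only the kind of energy changes; level and medium stay B3LYP-D3(BJ)/def2-SVP and the gas phase; right-hand side less left-hand side, taken between the separate, relaxed molecules of the two sides: that is either member's reaction energy; lower means further towards the negative; at 1.0 kcal/mol or less apart, two reaction energies are too close to call; in the free energies the temperature is 298.15 K and each molecule is an ideal gas at 1 atm; both reactions join two molecules into one; the entropy lost with the free motion of two molecules enters only the free energy, with a plus sign.

The hydroxymethyl member has a reaction energy of -50.1 kcal/mol in electronic energy, the ethyl member one of -45.6 kcal/mol; the hydroxymethyl member's reaction energy is the lower of the two, by 4.5 kcal/mol.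

For the reaction energy in free energy the calculation returns -31.3 kcal/mol for the hydroxymethyl member and -25.1 kcal/mol for the ethyl member; the two differ by 6.2 kcal/mol, with the hydroxymethyl member the lower.

The difference, the ethyl member's reaction energy less the hydroxymethyl member's, is what a formal exchange would cost or give: the ethyl member's reaction forwards together with the hydroxymethyl member's backwards.

The hydroxymethyl member's reaction energy shifts by +18.8 kcal/mol between electronic energy and free energy; the ethyl member's shifts by +20.5 kcal/mol; the difference reads +4.5 kcal/mol in electronic energy and +6.2 kcal/mol in free energy and so changes by 1.7 kcal/mol.

Within the class (299 counted pairs from 305 reactions), one reaction energy shifts by 16.8 kcal/mol and a pair's difference by 0.5 kcal/mol (median sizes); in eight pairs out of ten the difference changes by 1.1 kcal/mol at most; for the 191 pairs that can be ranked in electronic energy, the ranking in free energy is the same in 175, reversed in none and too close to call in 16; this pair is part of that count.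

For one more pair from the class, the difference in electronic energy serves as the estimate in free energy, to within 1.1 kcal/mol eight times out of ten; the ranking is kept in 175 of 191 ranked pairs; for a single reaction energy the median shift is 16.8 kcal/mol, two times the difference's 0.5 kcal/mol or more; agreement between the two settings is counted; the accuracy of the harmonic treatment is a separate matter.

Carried over unchanged, this pair's difference would be off by 1.7 kcal/mol, outside the 1.1 kcal/mol allowed; the ranking is the same both times: the hydroxymethyl member lies lower in electronic energy and in free energy.

How often such an estimate holds was counted on some computed cases of the class; for further cases it may hold less often.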